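What has to happen in this reaction, bond by bond, and how high is the barrier?

Here is the reaction with its labels: `O=[c:2]1[o:5][n:1][c:9](-[c:7]2ccc(-c3ccco3)cc2)[o:8]1>>O=[C:2]=[O:5].c1coc(-c2cc[c:7]([N:1]=[C:9]=[O:8])cc2)c1`. One bond has to be made, C7-N1, and three have to be broken, C7-C9, N1-O5 and C2-O8. Two further bonds change in order, and we will come to them once we have walked round the atoms.

Start with the reactant. It holds a five-membered ring, a dioxazolone, with no charges drawn anywhere. Going round from the carbonyl carbon, the ring reads C2, O5, N1, C9, O8 and back to C2. C2 carries an exocyclic oxygen as its carbonyl group. N1 is joined to C9 by a double bond. C9 also bears a six-membered carbon ring through the ring carbon C7, and at the opposite end of that six-membered ring stands a furan ring, attached through the furan carbon next to its oxygen.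

Now track where each atom ends up. C2 is bonded to O5, O8 and the exocyclic oxygen. Cut C2-O8 and N1-O5, and C2 departs with O5 and the exocyclic oxygen: those three atoms are carbon dioxide, `O=[C:2]=[O:5]`. So O5-C2 rises to a double bond.

What remains is the chain of N1, C9 and O8. O8 is now bonded to C9 alone, and C9-O8 rises to a double bond. The link between N1 and C9 is drawn double on both sides of the arrow. That leaves the aryl group. C7 stands on C9 in the reactant and on N1 in the product, so C7-C9 breaks and C7-N1 forms. The product is the aryl isocyanate `O=C=Nc1ccc(-c2ccco2)cc1`, with its six-membered carbon ring and its furan ring as they were drawn in the reactant. Every atom of the reactant turns up in one of the two products.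

In the calculation all of these changes belong to one step with one saddle point between reactant and products. Its height is the answer to your second question.

Energies are electronic, at B3LYP-D3(BJ)/def2-SVP; the barrier is counted from the minimum at the reactant end of the path; each number in a solvent rests on single points at the gas-phase geometries and is set against the gas phase; 0.5 kcal/mol or less counts as about the same. For the step as drawn, the calculation arrives at a barrier of 41.8 kcal/mol in the gas phase. Acetonitrile lowers the barrier by 1.5 kcal/mol in the conductor-like model and lowers it by 1.6 kcal/mol in SMD. Toluene lowers the barrier by 0.7 kcal/mol in the conductor-like model and lowers it by 0.7 kcal/mol in SMD. Of the two solvents in the conductor-like model, acetonitrile gives the lower barrier, by 0.8 kcal/mol. By charge is meant the IAO charge. The labelled atoms are the ring atoms C2, O5, N1, C9 and O8 plus the aryl carbon C7, and at them C7-N1 forms, C7-C9, N1-O5 and C2-O8 break, and C9-O8 and O5-C2 rise to double bonds. At the transition state the labelled atoms bear 0.32 e more charge, signs aside, than at the reactant end of the path. In every 100 steps computed alike whose labelled atoms bear over 0.10 e more charge, signs aside, at the transition state, acetonitrile in the conductor-like model lowers the barrier in 62, raises it in 17 and leaves it about the same in 21: this step belongs to the 62 with the lower barrier; in SMD acetonitrile lowers this step's barrier.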